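The bonds that have to be made and broken are read off the labelled reaction: `O=C1CC[N+:4](=[CH2:8])[N-:7]1.C=CC[CH:6]=[CH2:1]>>C=CC[C@@H:6]1[CH2:8][N:4]2CCC(=O)[N:7]2[CH2:1]1`. The step drawn here, read from left to right, is a 1,3-dipolar cycloaddition of an azomethine imine to an alkene. Two bonds form: C8-C6 joins the methylene end of the dipole to the allyl-bearing carbon of the alkene, and N7-C1 joins the anionic nitrogen to the terminal carbon of that alkene. No drawn bond is lost outright, but C8-N4 drops to a single bond and C6-C1 drops to a single bond. The molecule on the left is a five-membered ring of two nitrogens and three carbons, one of these carbons being a carbonyl carbon. Its dipole is drawn with a positive formal charge on N4 and a negative formal charge on N7. C8 is an exocyclic methylene carbon, and N7 carries the carbonyl group of the ring. The second molecule is an unbranched pentadiene, a chain of five carbons with a double bond at each end. In its reacting double bond, C1 is the terminal methylene carbon and C6 carries the allyl group. The right side holds one molecule, drawn without formal charges. It is bicyclic, with two five-membered rings sharing the nitrogen-nitrogen bond. C6 is a stereocentre in the product as drawn. Throughout this class two molecules become one; both reaction energies are taken between the separate, relaxed molecules of the two sides, the reactant side's energy being taken off the product side's; everything here is at B3LYP-D3(BJ)/def2-SVP in the gas phase, the geometries and harmonic frequencies too. The electronic reaction energy of this step, -43.6 kcal/mol, becomes -38.5 kcal/mol with zero-point energy: the correction amounts to +5.1 kcal/mol. The correction is a change in zero-point energy, the energy that every vibration keeps even at absolute zero: where two molecules join, part of their translation and rotation turns into new vibrations, which add to the product side's zero-point energy. Whatever the class, over 22,029 computed steps in which two molecules become one, the largest with 28 non-hydrogen atoms, the median of the corrections is +4.5 kcal/mol and four in five fall between +3.4 kcal/mol and +5.6 kcal/mol; for a step whose class is not counted, that gives: electronic reaction energy plus 4.5 kcal/mol, margin 1.1 kcal/mol. That count is mostly of cycloadditions, though, and a whole class of any kind can lie outside its margin. In this one class 238 steps are counted: median correction +4.7 kcal/mol, four fifths of them between +4.3 kcal/mol and +5.1 kcal/mol; this step's own correction lies at the upper end of that range. Knowing the class sharpens the estimate: add 4.7 kcal/mol to the electronic reaction energy of a further step to reach the one with zero-point energy, margin 0.4 kcal/mol, as far as that range reaches from the median; the two margins come from how far the corrections scatter; the error of the level itself is in neither. Worked on this step, the rule by the count of molecules gives -39.1 kcal/mol; computed: -38.5 kcal/mol; 0.6 kcal/mol apart, inside the count's margin of 1.1 kcal/mol. Worked with the class's median, -43.6 kcal/mol plus 4.7 kcal/mol comes to -38.9 kcal/mol, 0.4 kcal/mol from the computed -38.5 kcal/mol, inside the class's margin of 0.4 kcal/mol; the nearer estimate is the class's.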